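In `N#CC[C:4]#[N+:2][S-:9].O=C/[CH:5]=[CH:1]/c1ccco1>>N#CC[C:4]1=[N:2][S:9][C@@H:1](c2ccco2)[C@@H:5]1C=O`, the groups on the reacting atoms can be read straight from the drawing. The three-atom chain C4, N2, S9 has a cyanomethyl group on C4, and a single methylene carbon stands between C4 and the cyano group. N2 is the central atom of the chain and bears a formal positive charge; S9 is the terminal atom, bears a formal negative charge and has no other substituent. In the other partner, C5 and C1 are the two carbons of an alkene. C5 carries a formyl group, and C1 carries a furan ring, attached through the ring carbon next to the ring oxygen. Each alkene carbon also bears one hydrogen. The chain has two ends, C4 and S9, and the alkene has two carbons, C5 and C1, so a ring can close across them. In the product as drawn, C4 is bonded to C5 and S9 to C1: the sulfur ends up on the furan-bearing carbon, and the former chain end C4 stands next to the formyl-bearing carbon. The new ring has five members, three carbons, one nitrogen and one sulfur, and runs C4, N2, S9, C1, C5. Its one double bond lies between C4 and N2, and the cyanomethyl group stays on C4. C1 and C5 are stereocentres in the product, each with one hydrogen, and the drawing defines the configuration at both. The formyl group, the furan ring and the cyano group are the same on both sides of the arrow: every bond that changes lies among the ring atoms. No structure was relaxed in a solvent: each number there rests on single points at the gas-phase geometries and is set against the gas phase; energies are electronic, at B3LYP-D3(BJ)/def2-SVP, the barrier counted from the complex of the two partners; 0.5 kcal/mol or less counts as about the same. The calculation gives this ring closure a barrier of 9.1 kcal/mol in the gas phase. With the conductor-like model, acetonitrile raises the barrier by 0.3 kcal/mol; toluene raises it by 0.1 kcal/mol: both count as about the same as in the gas phase. With SMD, acetonitrile raises the barrier by 0.6 kcal/mol; toluene raises it by 0.8 kcal/mol. The two continuum models part most for toluene: SMD gives a barrier 0.7 kcal/mol higher than the conductor-like model. The charges are IAO charges. The labelled atoms are C4, N2 and S9 of the chain and C5 and C1 of the alkene: C4-C5 and S9-C1 form, C4-N2 drops to a double bond, and C5-C1 drops to a single bond. The labelled atoms bear about as much charge, whatever its sign, at the transition state as at the reactant end of the path. In every 100 steps computed alike whose labelled atoms bear about as much charge, signs aside, at the transition state, acetonitrile in the conductor-like model lowers the barrier in 48, raises it in 17 and leaves it about the same in 35: this step belongs to the 35 with about the same barrier; in SMD acetonitrile raises this step's barrier.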